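Begin with the reactant, `C[C@:2]12[CH2:1][C@H:5]1[CH2:3][O:4]2`. The drawing holds a three-membered carbon ring and a four-membered ring with the oxygen in it, fused along one edge. C2 carries the methyl group and is bonded to O4, to the ring methylene C1 and to the ring-fusion carbon C5. C5 has one hydrogen and is bonded to C1, C2 and C3. C3 is a methylene with O4 and C5 as neighbours, and H3 is one of its two hydrogens. C5 carries a label only in the drawing of channel 2.

Here is the fork. Channel 1 is `C[C@:2]12[C@H]([CH2:3][O:4]1)[CH2:1]2>>C[C:2]1=[O+:4][CH-:3][C@@H]1[CH3:1]`. C2-C1 breaks, C3-H3 breaks, C1-H3 forms, and C2-O4 rises to a double bond. The three-membered ring opens. The product keeps the four-membered ring, with a methyl group on C2, a new methyl group on C5, a positive oxygen and a negative C3.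

Channel 2 is `C[C@]12C[C@H:5]1[CH2:3][O:4]2>>CC1([O+:4]=[CH-:3])C[CH2:5]1`. C5-C3 breaks, C3-H3 breaks, C5-H3 forms, and C3-O4 rises to a double bond. Here the four-membered ring opens and the three-membered ring stays, with O4 attached to C2 and C3 as a negative carbon doubly bonded to the positive oxygen. Both channels take H3 off C3; they differ in where it lands and in which carbon-carbon bond breaks.

From the structures alone, what should the two channels do? The forecaster reasoned that in channel 2 H3 would only have to slide to the adjacent carbon C5, across a bond that is in place. The forecaster pictured a compact transition state there. In channel 1 H3 would have to be carried from C3 past C5 to C1. Such a transfer should demand a stretched, bent transition state. The forecaster thought that the breaking at C2 and the hydrogen shift two atoms away would be coupled only weakly. The forecaster expected that the four-membered ring of the product would count against channel 1. The forecaster thought that the methyl group on C2 would help but would not make up for the awkward geometry. The forecaster expected that channel 2 would have the lower barrier, and it guessed the size of the gap as well.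

Barriers are counted from the reactant as the data set optimised it; unless something else is named they are given in electronic energy, in the gas phase, at ωB97X-D3/def2-TZVP. The energies at ωB97X-D3/def2-TZVP are those of the data set of Grambow, Pattanaik and Green; the set checked for each saddle point that the motion of the imaginary mode fits the bonds that change and reports no path followed down from any of them; bond orders, charges and any energy named at B3LYP-D3(BJ)/def2-SVP are ours, on the data set's geometries.

On the ranking of the two channels: the blind forecast that channel 2 would have the lower barrier holds: the barrier in electronic energy at ωB97X-D3/def2-TZVP in the gas phase (above the reactant as the data set optimised it) on channel 1, 87.5 kcal/mol, is higher than that on channel 2, 86.4 kcal/mol. The blind forecast of 9.0 kcal/mol for the gap by which channel 2 would lie below the other, both barriers taken in electronic energy at ωB97X-D3/def2-TZVP in the gas phase (above the reactant as the data set optimised it), came out 7.9 kcal/mol too large.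

For the record of these two alone, the barrier in electronic energy at ωB97X-D3/def2-TZVP in the gas phase (above the reactant as the data set optimised it) of channel 2 lies 1.1 kcal/mol below that of channel 1. No winner is named among these channels: the data set holds further channels from this reactant that are not told here.

What do the two saddle points look like? The charges are IAO charges and the bond orders are of Wiberg's kind, in the IAO basis, at B3LYP-D3(BJ)/def2-SVP on the data set's geometries.

Take the channel that opens the three-membered ring. The three forming and breaking bonds have made 59% of their change in bond order on average at the transition state of channel 1. Bond by bond: at the transition state of channel 1, C3-H3 and C1-H3 are about equally far along, and at the transition state of channel 1, C2-C1 is further along than C3-H3. This saddle point has a synchronicity of 0.89 at the transition state of channel 1. Around the moving hydrogen the calculation places -0.46 e on C1 at the transition state of channel 1, 0.16 e on H3 and -0.13 e on C3.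

Now the channel that opens the four-membered ring. The three forming and breaking bonds have made 49% of their change in bond order on average at the transition state of channel 2. Its saddle point comes with a synchronicity of 0.96 at the transition state of channel 2. The atoms around the moving hydrogen carry -0.24 e on C5 at the transition state of channel 2, 0.22 e on H3 and -0.17 e on C3.

Side by side, one question at a time. The transition state is central in both channels. On the average bond change at the two saddle points: the mean share of their change in bond order that the three forming and breaking bonds have made at the transition state of channel 1, 59%, is larger than that at the transition state of channel 2, 49%. And for how evenly the bonds have changed, the synchronicity at the transition state of channel 2, 0.96, is larger than that at the transition state of channel 1, 0.89.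

Last question, the reaction energies: the reaction energy in electronic energy at ωB97X-D3/def2-TZVP in the gas phase (between the two sides as the data set optimised them) on channel 2, 46.4 kcal/mol, is higher than that on channel 1, 45.2 kcal/mol.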